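`FC(F)(F)O[C@H:3]1[CH:6]=[CH:9][CH2:4]1`

Two rival paths open the same four-membered ring, and they part in the product they reach. The ring carries one double bond, C6-C9, and a trifluoromethoxy group on C3, with C4 as its methylene carbon; the starting structure is drawn `FC(F)(F)O[C@H]1C=CC1` on the Z-alkene path and `FC(F)(F)O[C@@H]1C=CC1` on the E-alkene path. These two drawings are mirror images, and either enantiomer can take either path. In labelled form, the Z-alkene path runs `FC(F)(F)O[C@H:3]1[CH:6]=[CH:9][CH2:4]1>>FC(F)(F)O/[CH:3]=[CH:6]\[CH:9]=[CH2:4]`, and the E-alkene path runs `FC(F)(F)O[C@@H:3]1[CH:6]=[CH:9][CH2:4]1>>FC(F)(F)O/[CH:3]=[CH:6]/[CH:9]=[CH2:4]`. Reading these two schemes atom by atom gives one list of changes for both. Part of that list concerns bond order, and bond orders are Wiberg bond orders in the IAO basis, at B3LYP-D3(BJ)/def2-SVP. C3-C4 breaks, which opens the ring. C3-C6 rises to a double bond, C9-C4 rises to a double bond, and C6-C9 drops to a single bond. The four ring carbons thus end as an open chain of four carbons, with the trifluoromethoxy group on its terminal carbon C3 and a methylene end at C4. The fork lies in the name of the product: the double bond between C3 and C6 belongs to the Z-alkene `C=C/C=C\OC(F)(F)F` on one path and to the E-alkene `C=C/C=C/OC(F)(F)F` on the other.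

Same bonds, two names: this leaves several questions open. How long is C3-C4 at each transition state? How far along its path does each transition state stand? How high is each barrier, and how do the two reaction energies stand beside each other?

Each path passes through one saddle point on the way from ring to chain. The breaking bond comes up at once. The optimised saddle point on one side has C3-C4 measuring 2.18 Å at the Z-alkene transition state, and its rival has C3-C4 measuring 2.13 Å at the E-alkene transition state. Where do these structures stand between ring and chain? The transition state is central in both paths.

The energies enter next. What follows is electronic energy at ωB97M-V/def2-TZVP on geometries from B3LYP-D3(BJ)/def2-SVP in the gas phase wherever nothing else is named, with each barrier counted from the reactant at its lowest located minimum. How high does each path go? From the Z-alkene path to the E-alkene path the barrier in electronic energy above the reactant at its lowest located minimum at ωB97M-V/def2-TZVP//B3LYP-D3(BJ)/def2-SVP in the gas phase goes down by 15.3 kcal/mol, from 47.4 kcal/mol to 32.1 kcal/mol. On this count, the E-alkene path is favoured over the Z-alkene path, of the paths computed.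

What sets the two transition states apart? The breaking bond gives one point of contrast: C3-C4 at the Z-alkene transition state, 2.18 Å, is longer than that bond at the E-alkene transition state, 2.13 Å. The products give a second question: what separates the two alkenes in energy once each has relaxed? The reaction energy in electronic energy between the separate, relaxed molecules of the two sides at ωB97M-V/def2-TZVP//B3LYP-D3(BJ)/def2-SVP in the gas phase on the Z-alkene path, -7.8 kcal/mol, and that on the E-alkene path, -7.5 kcal/mol, are about the same. Finally, how far does the gap hang on the method? The barrier in electronic energy above the reactant at its lowest located minimum at B3LYP-D3(BJ)/def2-SVP in the gas phase on the E-alkene path, 28.7 kcal/mol, is lower than that on the Z-alkene path, 45.1 kcal/mol.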